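`C[C@@H]1[N:5]([CH3:8])[CH2:1]1`

To make: H1-H8. To break: C8-H8 and C1-H1, in `C[C@@H]1[N:5]([CH3:8])[CH2:1]1>>C[C@@H]1[N+:5]([CH2-:8])=[CH:1]1.[H][H]`. A class here gathers steps in which the same bonds change; in this step a hydrogen-hydrogen bond forms, two carbon-hydrogen bonds break and a carbon-nitrogen single bond becomes a double bond; its fellow members are steps that start from one molecule, from two public data sets, recomputed here. The sorting looks at the changing bonds and at which of them share an atom, at nothing beyond in the molecule; the members hold up to 7 non-hydrogen atoms.

The reactant is one molecule, `C[C@H]1[CH2:1][N:5]1[CH3:8]`, an aziridine: a three-membered ring of N5, C1 and a carbon that carries a methyl group. N5 is the ring nitrogen and bears no hydrogen. Outside the ring it carries a second methyl group, whose carbon is C8, with three hydrogens, H8 among them. C1 is the ring methylene carbon, with two hydrogens, H1 among them. The two hydrogens that pair up start on two different carbons, one in the ring and one outside it, and both of these carbons are bonded to N5. Read along the chain, that is H8, C8, N5, C1, H1. One product is `[H][H]`, a hydrogen molecule made of H8 and H1 alone. The other is `[CH2-:8][N+:5]1=[CH:1][C@@H]1C`, where C8 is a methylene end with a negative formal charge, N5 bears a positive formal charge, and C1 keeps one hydrogen and is drawn with a double bond to N5.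

Both barriers count from the minimum at the reactant end of the path, at B3LYP-D3(BJ)/def2-SVP in the gas phase, with geometries and harmonic frequencies of that level; in this class one molecule passes through the saddle point. Vibrations keep half a quantum each even at absolute zero: the zero-point energy; its change on the way to the saddle point goes into the barrier. For this step the calculation gives 80.8 kcal/mol in electronic energy and 74.9 kcal/mol with zero-point energy: its correction is -5.9 kcal/mol. Counted over 40 of the class's steps, the correction has a median of -6.0 kcal/mol; the middle four fifths reach from -6.4 kcal/mol to -5.3 kcal/mol; the step told here lies inside that range. With 6.0 kcal/mol taken off, the electronic barrier met the barrier with zero-point energy within 0.7 kcal/mol in at least four of five counted steps; the same serves for a further step of the class. For this step the median correction gives 74.8 kcal/mol, the computed barrier 74.9 kcal/mol: a gap of 0.1 kcal/mol, inside the margin.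

How often such an estimate holds was counted on some computed cases of the class; for further cases it may hold less often.

On the same geometries the more reliable ωB97M-V/def2-TZVP gives this step an electronic barrier of 89.1 kcal/mol.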